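Read the groups off the drawing of `CCC(=O)[C:3]#[N+:4][S-:2].COC(=O)[C:8]#[C:5]C(F)(F)F>>CCC(=O)[c:3]1[n:4][s:2][c:5](C(F)(F)F)[c:8]1C(=O)OC`: C3 carries the propanoyl group and stands next to N4, which bears the terminal S2, while on the alkyne C8 carries the ester group and C5 the trifluoromethyl group. As drawn, from left to right, this step is a 1,3-dipolar cycloaddition of a nitrile sulfide to an alkyne. The new bonds are C3-C8 and S2-C5. The product is a five-membered ring with sulfur and nitrogen side by side.

The forecaster reasoned that the filled dipole orbital would meet the empty orbital of the alkyne. It expected the climb above the separated molecules to cost little more than what the partners pay to bend and to lose some of the dipole's delocalisation. The forecaster reasoned that one alkyne pi bond and one pi bond of the dipole would be traded for two new sigma bonds. It expected the new ring and the end of the unstable nitrile sulfide to add to that gain, so the step should be exothermic.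

What follows is electronic energy at ωB97M-V/def2-TZVP on geometries from B3LYP-D3(BJ)/def2-SVP in the gas phase wherever nothing else is named, with each barrier counted from the separated molecules. The calculation finds a barrier of 2.3 kcal/mol in electronic energy above the separated molecules at ωB97M-V/def2-TZVP//B3LYP-D3(BJ)/def2-SVP in the gas phase. The blind forecast of 10.0 kcal/mol for the barrier in electronic energy above the separated molecules at ωB97M-V/def2-TZVP//B3LYP-D3(BJ)/def2-SVP in the gas phase came out 7.7 kcal/mol too high.

With zero-point energy comes a barrier of 2.8 kcal/mol in electronic energy with zero-point energy above the separated molecules at ωB97M-V/def2-TZVP//B3LYP-D3(BJ)/def2-SVP in the gas phase. Enthalpy shows a barrier of 2.6 kcal/mol in enthalpy above the separated molecules at ωB97M-V/def2-TZVP//B3LYP-D3(BJ)/def2-SVP in the gas phase. The free energy of activation is the difference in free energy between the transition state and the starting molecules, the quantity that governs the rate of a step. The harmonic treatment gives a barrier of 16.9 kcal/mol in free energy (harmonic, 1 atm) above the separated molecules at ωB97M-V/def2-TZVP//B3LYP-D3(BJ)/def2-SVP in the gas phase. Its counterpart at the other standard state is a barrier of 15.0 kcal/mol in free energy (harmonic, 1 M) above the separated molecules at ωB97M-V/def2-TZVP//B3LYP-D3(BJ)/def2-SVP in the gas phase. Treating the low modes after Grimme brings a barrier of 17.4 kcal/mol in free energy (low modes after Grimme, 1 atm) above the separated molecules at ωB97M-V/def2-TZVP//B3LYP-D3(BJ)/def2-SVP in the gas phase. The other standard state then gives a barrier of 15.5 kcal/mol in free energy (low modes after Grimme, 1 M) above the separated molecules at ωB97M-V/def2-TZVP//B3LYP-D3(BJ)/def2-SVP in the gas phase.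

The calculation also reports a barrier of 10.2 kcal/mol in electronic energy above the complex of the two partners at ωB97M-V/def2-TZVP//B3LYP-D3(BJ)/def2-SVP in the gas phase. In free energy the same starting point gives a barrier of 10.5 kcal/mol in free energy (low modes after Grimme, 1 atm) above the complex of the two partners at ωB97M-V/def2-TZVP//B3LYP-D3(BJ)/def2-SVP in the gas phase.

The last question is where the step leads. The step has a reaction energy in electronic energy between the separate, relaxed molecules of the two sides at ωB97M-V/def2-TZVP//B3LYP-D3(BJ)/def2-SVP in the gas phase that comes to -97.0 kcal/mol. The blind forecast of -68.0 kcal/mol for the reaction energy in electronic energy between the separate, relaxed molecules of the two sides at ωB97M-V/def2-TZVP//B3LYP-D3(BJ)/def2-SVP in the gas phase came out 29.0 kcal/mol too high. The path has a reaction energy in electronic energy between the minima at the two ends of the path at ωB97M-V/def2-TZVP//B3LYP-D3(BJ)/def2-SVP in the gas phase that comes to -89.1 kcal/mol. The same path has a reaction energy in electronic energy between the minima at the two ends of the path at B3LYP-D3(BJ)/def2-SVP in the gas phase that comes to -77.8 kcal/mol.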